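How does the reaction `C[C:8]#[N+:6][O-:5].COc1ccc(C[C:7]#[CH:1])cc1>>COc1ccc(C[c:7]2[o:5][n:6][c:8](C)[cH:1]2)cc1` run, and how high is its barrier?

Let us begin with the groups on the reacting atoms. C8 carries a methyl group and is triple-bonded to N6, and N6 carries O5, which bears a formal negative charge. C1 carries a single hydrogen at the end of a triple bond to C7. C7 carries a methylene group, and that group leads to a benzene ring with a methoxy group in the para position. Partner A is `C[C:8]#[N+:6][O-:5]`, which bears O5, N6 and C8, and partner B is `[CH:1]#[C:7]Cc1ccc(OC)cc1`, which bears C1 and C7. The step drawn here, read from left to right, is a 1,3-dipolar cycloaddition of a nitrile oxide to an alkyne. Two bonds form, C8-C1 and O5-C7. The product ring holds O5, N6, C8, C1 and C7.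

Before any number is in hand, the structures invite a forecast. The forecaster reasoned that this alkyne was unactivated and its pi bond stiff. It thought the methyl group on C8 would add no real activation. The forecaster reasoned that the barrier would reflect these points. It also reasoned that C8 was the softer end of partner A. It judged C1 to be the most accessible carbon of partner B. It argued that the benzylic group on C7 would impede the approach of O5 and raise the orbital coefficient at C1. The forecaster concluded that C8-C1 should run ahead of O5-C7 at the transition state. It expected C8-C1 to be the shorter contact there and O5-C7 to trail it.

Now to the saddle point, where the reacting atoms form a ring of five atoms. The optimised structure has lengths of 2.22 Å for C8-C1 and 2.41 Å for O5-C7 at the transition state. For the carbon-carbon contact, the forecast of 2.25 Å for C8-C1 was 0.03 Å too long, which counts as a hit. The forecast of 2.45 Å for O5-C7 was 0.04 Å too long, which counts as a hit. In the product the same bonds come to a C8-C1 distance of 1.43 Å at the product end of the path and an O5-C7 distance of 1.35 Å.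

Next come the bond orders. Bond orders are Wiberg bond orders in the IAO basis and charges are IAO charges, at B3LYP-D3(BJ)/def2-SVP. The calculation has a bond order of 0.26 for C8-C1 at the transition state and a bond order of 0.17 for O5-C7. Elsewhere in the ring, the same structure shows a bond order of 1.40 for N6-O5, a bond order of 2.14 for C8-N6 and a bond order of 2.61 for C1-C7. C8-C1 has made 21% of its change in bond order, and O5-C7 has made 15% of its change in bond order. The blind forecast that C8-C1 would be further along than O5-C7 at the transition state has the numbers leaning in its favour: they put C8-C1 ahead, though not by enough on every measure for a firm call. As for the sequence, along the path C8-C1 changes before O5-C7. On average the two forming bonds stand at 18% of their change in bond order at the transition state. This is an early transition state, and the path runs in one stage.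

Now, how high is the climb? What follows is electronic energy at M06-2X/def2-TZVP on geometries from B3LYP-D3(BJ)/def2-SVP in the gas phase wherever nothing else is named, with each barrier counted from the complex of the two partners. The step needs a barrier in electronic energy above the complex of the two partners at M06-2X/def2-TZVP//B3LYP-D3(BJ)/def2-SVP in the gas phase that comes to 25.0 kcal/mol. The blind forecast of 13.0 kcal/mol for the barrier in electronic energy above the complex of the two partners at M06-2X/def2-TZVP//B3LYP-D3(BJ)/def2-SVP in the gas phase was 12.0 kcal/mol too low.

What does it cost to bend each partner into shape? The electronic distortion energy of partner A at B3LYP-D3(BJ)/def2-SVP in the gas phase, 16.3 kcal/mol, is larger than that of partner B, 5.6 kcal/mol. Between the two bent partners the calculation finds an electronic interaction energy of -11.4 kcal/mol between the two distorted partners at the transition state at B3LYP-D3(BJ)/def2-SVP in the gas phase.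

Which pair of frontier orbitals lies closer? The gap from the HOMO of partner A to the LUMO of partner B at B3LYP-D3(BJ)/def2-SVP, 6.5 eV, is smaller than the gap from the HOMO of partner B to the LUMO of partner A at B3LYP-D3(BJ)/def2-SVP, 6.8 eV.

And where does the step end? It ends at `COc1ccc(Cc2cc(C)no2)cc1`, with a reaction energy in electronic energy between the minima at the two ends of the path at M06-2X/def2-TZVP//B3LYP-D3(BJ)/def2-SVP in the gas phase that comes to -73.7 kcal/mol.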